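Two four-membered rings are compared, `CO[C@@H:7]1[C:1](=O)[CH:5]=[C:3]1CC(C)C` and `CO[C@@H:7]1[C:1](=O)[CH:5]=[C:3]1c1ccc(Cl)cc1`. In each, C1 carries the carbonyl oxygen, C7 carries a methoxy group, and C3 and C5 share the ring double bond. The group that varies sits on C3: isobutyl in one member, 4-chlorophenyl in the other. C3 is bonded to C7, one end of the bond that must break, but the varied group is attached to neither end of that bond. The step is the same in both members, written for the isobutyl case as `CO[C@@H:7]1[C:1](=O)[CH:5]=[C:3]1CC(C)C>>CO/[CH:7]=[C:3](/CC(C)C)[CH:5]=[C:1]=O`. C1-C7 breaks and the ring opens to a ketene at C1. C1-C5 rises to a double bond, C3-C7 rises to a double bond, and C5-C3 drops to a single bond.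

The forecaster reasoned that the 4-chlorophenyl ring could align with the π system growing along C7, C3, C5 and C1 as the ring opened. The forecaster expected the isobutyl group to offer only weak stabilization. The forecaster concluded that the 4-chlorophenyl member would have the lower barrier. The forecaster reasoned that the difference would stay limited since the group sat away from the breaking bond and was already partly conjugated in the reactant.

Barriers are counted from the reactant at its lowest located minimum; unless something else is named they are given in electronic energy, in the gas phase, at ωB97M-V/def2-TZVP//B3LYP-D3(BJ)/def2-SVP. The blind forecast that the 4-chlorophenyl member would have the lower barrier holds: the barrier in electronic energy above the reactant at its lowest located minimum at ωB97M-V/def2-TZVP//B3LYP-D3(BJ)/def2-SVP in the gas phase for the isobutyl member, 38.9 kcal/mol, is higher than that for the 4-chlorophenyl member, 37.3 kcal/mol. Across the pair, the barrier in electronic energy above the reactant at its lowest located minimum at ωB97M-V/def2-TZVP//B3LYP-D3(BJ)/def2-SVP in the gas phase of the isobutyl member lies 1.6 kcal/mol above that of the 4-chlorophenyl member. The blind forecast of 1.5 kcal/mol for the gap by which the 4-chlorophenyl member would lie below the other, both barriers taken in electronic energy above the reactant at its lowest located minimum at ωB97M-V/def2-TZVP//B3LYP-D3(BJ)/def2-SVP in the gas phase, came out 0.1 kcal/mol too small, which counts as a hit.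

The bond to ask about at each saddle point is C1-C7, the one that breaks. The bond orders are of Wiberg's kind, in the IAO basis, at B3LYP-D3(BJ)/def2-SVP. The two members are about the same in the C1-C7 distance and the share of its change in bond order that C1-C7 has made, all at the transition state. For the position along the path, the transition state is central in both members.

Each member ends at its open ketene, and the reaction energy in electronic energy between the separate, relaxed molecules of the two sides at ωB97M-V/def2-TZVP//B3LYP-D3(BJ)/def2-SVP in the gas phase for the 4-chlorophenyl member, -1.1 kcal/mol, is higher than that for the isobutyl member, -2.3 kcal/mol. Last comes the geometry's own level, where the barrier in electronic energy above the reactant at its lowest located minimum at B3LYP-D3(BJ)/def2-SVP in the gas phase for the 4-chlorophenyl member, 33.2 kcal/mol, is lower than that for the isobutyl member, 35.4 kcal/mol.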